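Reactant as drawn: `Brc1ccc([C:3]#[N+:8][CH-:4]/[CH:7]=[CH:2]\[CH3:5])cc1`. C3 carries the bromophenyl ring and shares a triple bond with N8, which bears the formal plus charge. C4, bonded to N8, bears the formal minus charge and is joined to C7. C7 and C2 share a double bond, and C2 carries the methyl carbon C5, with H5 on it. Product as drawn: `Brc1ccc(/[CH:3]=[N:8]/[CH:4]=[CH:7]\[CH:2]=[CH2:5])cc1`. The step drawn here, read from left to right, is a [1,6] shift of hydrogen from a methyl group, cis to the dipole on the far carbon of the vinyl group, to the nitrile carbon of a C-vinyl nitrile ylide, giving a 2-azatriene.

H5-C5 breaks and H5-C3 forms. The carbon chain reorganises too: C5-C2 rises to a double bond, C7-C4 rises to a double bond, and C2-C7 drops to a single bond, while the C3-N8 triple bond drops to a double bond. C3 has the ring on it and no hydrogen in the reactant. Open questions for the saddle point: how long are the two bonds to H5, how far has each changed, where does the chain stand, and what charge does H5 carry there?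

The bond orders are of Wiberg's kind, in the IAO basis and the charges are IAO charges, at B3LYP-D3(BJ)/def2-SVP. For scale, the reactant has an H5-C5 distance of 1.10 Å at the reactant end of the path and the product has an H5-C3 distance of 1.11 Å at the product end of the path. The saddle point, with a single imaginary frequency of 1073i cm-1, has 1.45 Å for H5-C3 and 1.29 Å for H5-C5 at the transition state. The same structure has an H5-C3 bond order of 0.38 and an H5-C5 bond order of 0.55. H5-C3 stands at 41% of its change in bond order, and H5-C5 stands at 42% of its change in bond order. At the transition state, H5-C5 and H5-C3 are about equally far along. The calculation puts a synchronicity of 0.98 at the transition state on the step. This is a central transition state, and the path runs in one stage. Along the chain, the optimised structure has a C5-C2 bond order of 1.26 at the transition state, a C7-C4 bond order of 1.29 and a C2-C7 bond order of 1.57.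

Now the charge on the moving atom: the reactant end has H5 with a charge of 0.13 e at the reactant end of the path, and the saddle point has H5 with a charge of 0.12 e at the transition state.

How high is the climb, and where does the step end? Unless something else is named, an energy here is a free energy (low modes after Grimme, 1 atm) at ωB97M-V/def2-TZVP on geometries from B3LYP-D3(BJ)/def2-SVP in the gas phase and a barrier is counted from the minimum at the reactant end of the path. The step costs a 12.3 kcal/mol barrier above the minimum at the reactant end of the path, in free energy (low modes after Grimme, 1 atm) at ωB97M-V/def2-TZVP//B3LYP-D3(BJ)/def2-SVP in the gas phase. It closes with a -22.2 kcal/mol reaction energy between the minima at the two ends of the path, in free energy (low modes after Grimme, 1 atm) at ωB97M-V/def2-TZVP//B3LYP-D3(BJ)/def2-SVP in the gas phase.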